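Which bonds have to be made and broken in `C[S:8][O:1][C@@H:4](c1ccoc1)[C:5]#[CH:2]>>C[S@@:8]([CH:2]=[C:5]=[CH:4]c1ccoc1)=[O:1]`?

The bond to make is C2-S8, and the bond to break is C4-O1. As drawn, from left to right, this step is a [2,3]-sigmatropic rearrangement of a propargylic sulfenate to an allenyl sulfoxide. On the left stands the sulfenate `[CH:2]#[C:5][C@@H:4]([O:1][S:8]C)c1ccoc1`. A methyl group sits on S8, S8 is singly bonded to O1, and O1 is singly bonded to C4. C4 carries one hydrogen, a furan ring and the alkyne carbon C5, and it is drawn with a defined configuration. The furan ring is joined to C4 through the ring carbon one removed from the ring oxygen. C5 is triply bonded to C2, a terminal carbon with one hydrogen. On the right stands the sulfoxide `C[S@:8](=[O:1])[CH:2]=[C:5]=[CH:4]c1ccoc1`. Here S8 carries the methyl group, O1 and C2, and S8 is the atom drawn with a defined configuration. O1-S8 rises to a double bond. C5-C4 also rises to a double bond, and C2-C5 is drawn as a double bond in place of the triple bond on the left. C5 now stands between two double bonds, and C2 and C4 each carry one hydrogen. The reacting atoms form a ring of five atoms in the transition state.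

Both levels are run on one set of geometries, from B3LYP-D3(BJ)/def2-SVP; by reaction energy is meant the difference between the reactant and the product, each at its lowest located minimum; the comparison is of electronic energies in the gas phase. The reaction energy of this step is 1.0 kcal/mol at B3LYP-D3(BJ)/def2-SVP, -5.8 kcal/mol at ωB97M-V/def2-TZVP; that is a shift of -6.8 kcal/mol; so the reaction energy changes sign with the level. For this class (89 counted steps), the shift has a median of -7.8 kcal/mol, eight of ten from -9.2 kcal/mol to -6.7 kcal/mol; this step is among those counted and lies inside that span. For a further step of this class, take 7.8 kcal/mol off its reaction energy at B3LYP-D3(BJ)/def2-SVP to estimate the one at ωB97M-V/def2-TZVP, give or take 1.4 kcal/mol, as far as that span reaches from the median; the margin is on the shift between the two levels alone, not on how accurate either level is. Applied to this step, the rule turns 1.0 kcal/mol into -6.8 kcal/mol (less 7.8 kcal/mol), against -5.8 kcal/mol at ωB97M-V/def2-TZVP, 1.0 kcal/mol away, inside the margin.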